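`O=C(C(F)(F)F)[C:8]1=[CH:5][CH:2]=[CH:4][C@@H:9]1[SiH3:3]`

Bonds to account for: Si3-C8 forms and Si3-C9 breaks. The reaction as drawn: `O=C(C(F)(F)F)[C:8]1=[CH:5][CH:2]=[CH:4][C@@H:9]1[SiH3:3]>>O=C(C(F)(F)F)[C@@:8]1([SiH3:3])[CH:5]=[CH:2][CH:4]=[CH:9]1`. In plain form, the left side is `O=C(C1=CC=C[C@@H]1[SiH3])C(F)(F)F` and the right side is `O=C(C(F)(F)F)C1([SiH3])C=CC=C1`.

The ring has five carbons: C8, C5, C2, C4 and C9. In the reactant C9 is the saturated ring carbon, holding one hydrogen and the silyl group with Si3, and C8, its neighbour in the ring, holds the trifluoroacetyl group. C5, C2 and C4 each carry one hydrogen on both sides of the arrow. The ring double bonds are drawn at C8-C5 and C2-C4. On the product side the silyl group and the trifluoroacetyl group both stand on C8, which is the saturated ring carbon there, and C9 keeps its hydrogen. So silicon moves from one ring carbon to the neighbouring one, and the carbonyl group stays where it was. The drawing also shifts the double bonds: C8-C5 drops to a single bond, C2-C4 drops to a single bond, C5-C2 rises to a double bond and C9-C4 rises to a double bond.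

The step drawn here, read from left to right, is a [1,5]-sigmatropic shift of a silyl group around a cyclopentadiene ring.

The shape of the transition state is s-trans: the carbonyl oxygen is on the side of its bond to C8 away from the double bond C8-C5. The path runs in one stage.

Two conventions for these notes. Unless the sentence names something else, read every energy as electronic energy at B3LYP-D3(BJ)/def2-SVP in the gas phase and every barrier as measured from the minimum at the reactant end of the path. Also, the bond orders are of Wiberg's kind, in the IAO basis and the charges are IAO charges.

Along the path, watch Si3 and its distances to C8 and C9. At 24% of the stretch of the path in which the bonds change, the electronic energy at B3LYP-D3(BJ)/def2-SVP in the gas phase is 8.2 kcal/mol above the minimum at the reactant end of the path, with Si3-C8 at 2.45 Å (bond order 0.11), Si3-C9 at 1.99 Å (0.70).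

Where does the transition state lie? The transition state comes at 58% of the stretch of the path in which the bonds change. At that spot the bonds to read are the two on Si3, Si3-C8 and Si3-C9. At 58% of the stretch of the path in which the bonds change, the electronic energy at B3LYP-D3(BJ)/def2-SVP in the gas phase is 17.2 kcal/mol above the minimum at the reactant end of the path, with Si3-C8 at 2.15 Å (bond order 0.42), Si3-C9 at 2.21 Å (0.36).

Note that the point at 58% of that stretch is not the path's end: its energy stands 8.7 kcal/mol above the minimum at the product end of the path. The calculation gives a reaction energy of 8.5 kcal/mol at B3LYP-D3(BJ)/def2-SVP in the gas phase, in electronic energy, between the minima at the two ends of the path.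

How high is the barrier? The silyl shift has a barrier of 17.2 kcal/mol at B3LYP-D3(BJ)/def2-SVP in the gas phase, in electronic energy, above the minimum at the reactant end of the path. Right beside it stands a barrier of 14.7 kcal/mol at ωB97M-V/def2-TZVP//B3LYP-D3(BJ)/def2-SVP in the gas phase, in electronic energy, above the minimum at the reactant end of the path.

How far have the forming and breaking bonds come at the transition state? Early or late is judged here by the bond orders: on average the two forming and breaking bonds have come 57% of their way at the transition state (early under 40%, late over 60%), which makes it central; the place on the way, in per cent of the stretch, is a second measure.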